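The thiophene ring, the furan ring, the ester and the sulfur-linked alkyne stay in place on both sides of this step. Here is my molecule: `c1co[c:3]([C:5](=[O:4])[NH:1][c:6]2sc(c(C)[c:2]2SC#C)C(=O)OCC)[cH:8]1`. I find the moving part at C5-N1. C5 carries O4 and, through C3, the furan. N1 carries H1 and, through C6, the thiophene. The step is a rotation about the bond from carbon to nitrogen in an N-aryl amide. The side of O4 is held by H1 before the turn and by C6 after the turn. I want one origin for every figure. The origin of both energies and geometries is a neural network potential named OrbMol v2.

The forecast came from the drawing, the kind of step and a note on the starting form, with no number in view. The forecaster read H1 beside O4 at the start, which put the thiophene carbon C6 on the furan side, and took this for the less usual cis-type amide turning into the normal one. The end form was judged clearly lower, for there O4 could rest against the thiophene ring sulfur in an attractive contact, the ring could stay flat and conjugated with the nitrogen, and H1 could touch the furan oxygen, while at the start the two rings crowded each other and the carbonyl and N1-H1 dipoles lined up poorly. The barrier from the normal form was taken as somewhat lower than for a simple amide, since the nitrogen lone pair was already shared with an electron-poor thiophene bearing an ester and the furan donated into the carbonyl, which weakened the amide resonance. At the saddle the freed lone pair could still feed the ring, and counting from the higher start form cut the barrier further. The forecaster expected C5-N1 to stretch as the partial double bond was lost, with the strong carbonyl and the unsaturated partners holding that growth in check.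

Now I open the calculation. Counting starts at the starting form, in gas-phase electronic energy. I find a saddle point 7.3 kcal/mol above the start. One starting conformer lies behind the barrier. For the barrier the guess came to 11.0 kcal/mol, 3.7 kcal/mol too high. The second minimum sits 7.0 kcal/mol below the first. The guess of -6.5 kcal/mol for the end minus the start turned out 0.5 kcal/mol too high. I also note a return barrier of 14.3 kcal/mol.

Next I check the geometry. C5-N1 is 1.39 Å before the turn, 1.45 Å in the transition state and 1.37 Å after the turn. For the axis at the saddle point the guess came to 1.43 Å, 0.02 Å too short. I follow the turn itself. The dihedral angle O4-C5-N1-H1 moves from about 10° before the turn to 71° at the saddle and to about -175° after the turn. The torsion O4-C5-N1-C6 moves from about -150° before the turn to -64° at the transition state and to about 0° after the turn. At the saddle point H1 and C6 straddle the carbonyl plane and lean toward O4. At the saddle point the total of the bond angles around N1 comes to about 345°; it is 358° before the turn and 360° after the turn. Only one of the two ways over the top was followed. C5-C3 stands at 1.46 Å in the transition state, against 1.47 Å before the turn and 1.47 Å after the turn. Before the turn the departure from flat about C6-N1 is about 10°, at the saddle point about 25°, after the turn about 0°. At the saddle point the departure from flat about C5-C3 comes to about 0°; it is about 30° before the turn and about 10° after the turn. OrbMol v2 was trained to match ωB97M-V in def2-TZVPD.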